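Start with what you can read off the drawing, the groups on and next to the reacting atoms: `[CH:3]#[N+:1][NH-:9].COC(OC)[CH:5]=[CH2:2]>>COC(OC)[C@H:5]1[NH:9][N:1]=[CH:3][CH2:2]1`. As drawn, from left to right, this step is a 1,3-dipolar cycloaddition of a nitrile imine to an alkene. Take the nitrile imine, `[CH:3]#[N+:1][NH-:9]`. What does it carry? One hydrogen on C3, one hydrogen on N9, and no hydrogen on N1. C3 is joined to N1 by a triple bond, and the two nitrogens are joined by a single bond. N1 bears the formal plus charge and N9 the formal minus charge. Now the alkene, `COC(OC)[CH:5]=[CH2:2]`. Which end carries the substituent? C5 does: it bears one hydrogen and a carbon with two methoxy groups and a hydrogen of its own, a dimethyl acetal group. C2 is a methylene end, with two hydrogens. The acetal carbon and its two oxygens stand outside the bonds that change.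

Which bonds do change, then? Two bonds form: C3-C2 joins the carbon end of the nitrile imine to the methylene end of the alkene, and N9-C5 joins the nitrogen end to the carbon that carries the acetal group. C3-N1 drops to a double bond, and C2-C5 drops to a single bond. What is new in the product, `COC(OC)[C@H:5]1[NH:9][N:1]=[CH:3][CH2:2]1`? You now have a ring of five atoms, closed through C3-C2 and N9-C5, with the acetal group on C5 and a hydrogen on N9. The formal charges of the nitrile imine are gone, and C5 is drawn as a stereocentre.

Counted from the complex of the two partners: electronic energies, gas phase, geometries from B3LYP-D3(BJ)/def2-SVP throughout. Counted from the separated molecules this step's barrier at B3LYP-D3(BJ)/def2-SVP is 1.8 kcal/mol: the two first bind to a complex 9.2 kcal/mol below them, and it is from that complex that the climb to the saddle point starts; so the barriers here count from it. One caution: in a basis of this size each partner borrows the other's basis functions once the two are close, which lowers the complex and the transition state by a few kcal/mol against the separated molecules (basis-set superposition). From B3LYP-D3(BJ)/def2-SVP to ωB97M-V/def2-TZVP this step's barrier goes from 11.0 kcal/mol to 11.8 kcal/mol: by +0.8 kcal/mol. In its class, 285 steps computed alike, the same change comes to +1.8 kcal/mol in the median and to between +0.5 kcal/mol and +3.1 kcal/mol in eight of ten: this step lies inside that span. In eight of ten or more of these steps the class's median, added to the barrier at B3LYP-D3(BJ)/def2-SVP, gave the barrier at ωB97M-V/def2-TZVP to within 1.3 kcal/mol: on a next step of the class computed alike allow for that much. This step's own sum, 12.8 kcal/mol, misses its barrier at ωB97M-V/def2-TZVP by 1.0 kcal/mol: within the allowance; taken as it is, the barrier at B3LYP-D3(BJ)/def2-SVP misses that at ωB97M-V/def2-TZVP by 0.8 kcal/mol; this step is one of the 285 steps counted.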